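`c1c(F)ccc(c1)[C@H:3](n1cncc1)[c:7]1[c:1]([cH:2][nH]c1)-[c:6]1[cH:9]ccc[c:4]1[Cl:8]`

The part that moves is the C1-C6 bond, which ties a pyrrole ring to a chlorophenyl ring. Here is the whole molecule: `c1c(F)ccc(c1)[C@H:3](n1cncc1)[c:7]1[c:1]([cH:2][nH]c1)-[c:6]1[cH:9]ccc[c:4]1[Cl:8]`

The motion is the passage of two joined aromatic rings through one plane. Around C1-C6, C7 bears a branched alkyl carbon, C2 bears a hydrogen, C4 bears a chlorine and C9 bears a hydrogen. The source of both geometries and energies is the neural network potential OrbMol v2.

Working from the drawing alone, the forecaster saw one real obstacle on each ring: the crowded methine on C7, carrying the fluorophenyl and imidazole groups, and the chlorine on C4. Those two could not both be relieved without a strong twist, so the forecaster pictured the start well away from coplanar, yet short of perpendicular, as some conjugation survived and the chlorophenyl face could lean against the neighbouring fluorophenyl or imidazole ring. The flat form under study looked to the forecaster like the easier of the two planar arrangements, because the obstacles lay on opposite sides, the methine meeting only H9 on C9 and the chlorine meeting only H2 on C2. The five-membered ring also splayed its outward bonds, the forecaster reasoned, which opened both bays, above all the contact between chlorine and H2. The methine could relax too, by turning H3 into the ring plane toward H9 and placing its two large arms above and below that plane. Some strain still remained in the forecaster's view, with both contacts compressed together, the central bond stretched, the angles bent, and any attractive contacts of the twisted start lost while regained conjugation repaid only a little. The forecaster therefore committed to a moderate barrier, well below that of a comparable biaryl built from two six-membered rings.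

Now for what the calculation gave, taken point by point along the path, from the first minimum through the transition state to the second minimum. Which edges pass each other on the way through? At the transition state C7 faces C9 and C2 faces C4. How far do the ring planes turn along the path, and how did the forecast do at the start? At the transition state the angle between the two ring planes comes to 2°; it is about 70° in the first minimum and about 60° in the second minimum. For the twist at the start the forecast was 65°, about 5° too narrow. What does the torsion around the moving bond read at the top? The dihedral angle C7-C1-C6-C4 measures -178° in the transition state. How tight do the two edges get when the rings line up? On the edge where C7 faces C9, the closest contact at the transition state is H3···H9 at 1.95 Å. At the saddle point, where C2 meets C4, H2···Cl8 is down to 2.40 Å. What happens to the bond itself and to the angle beside it? C1-C6 keeps the value 1.48 Å from start to end. The angle C1-C6-C4 is 122° in the first minimum, 126° in the transition structure and 123° in the second minimum.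

This is worth writing down before the energies, for anyone checking the method. The potential stands in for ωB97M-V with def2-TZVPD. How far above the start does the passage sit? The measure is gas-phase electronic energy, from the starting form. The path tops out at a saddle point 7.5 kcal/mol above the start. A single starting conformer lies behind the barrier. The guess for the barrier, 9.0 kcal/mol, turned out 1.5 kcal/mol too high. And how do the two ends of the path compare? End minus start comes to 0.3 kcal/mol, and the two count as level. A last item for these notes concerns the other way through. The passage with C7 facing C4 was not computed.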